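`Clc1cccc(/[CH:9]=[CH:5]/[CH2:2][O:6][C:8]#[N:4])c1`

I start with the bonds. N4-C9 forms. O6-C2 breaks. That much I read straight off `Clc1cccc(/[CH:9]=[CH:5]/[CH2:2][O:6][C:8]#[N:4])c1>>Clc1cccc([C@@H:9]([N:4]=[C:8]=[O:6])[CH:5]=[CH2:2])c1`.

Now the rest of the skeleton. In `[N:4]#[C:8][O:6][CH2:2]/[CH:5]=[CH:9]/c1cccc(Cl)c1` the chain runs from N4 through C8 and O6 to the methylene carbon C2, then over C5 to C9, which carries the chlorophenyl ring. I count the reacting atoms: N4, C8, O6, C2, C5, C9. They close a ring of six atoms at the transition state. The drawn structures tell me how the orders move around it. N4-C8 drops to a double bond. C8-O6 rises to a double bond. C2-C5 rises to a double bond. C5-C9 drops to a single bond. The cyanate end turns into an isocyanate on C9, and I arrive at `C=C[C@H](N=C=O)c1cccc(Cl)c1`, with a terminal vinyl group.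

One molecule, one saddle point. How high is it? And which number do I mean when I say that? I fix the convention before anything else: barriers are counted from the reactant at its lowest located minimum; unless something else is named they are given in electronic energy, in the gas phase, at ωB97M-V/def2-TZVP//B3LYP-D3(BJ)/def2-SVP.

On that footing the calculation finds a barrier of 18.3 kcal/mol in electronic energy above the reactant at its lowest located minimum at ωB97M-V/def2-TZVP//B3LYP-D3(BJ)/def2-SVP in the gas phase.

Next I walk through the kinds of energy, one at a time. What does the zero-point energy do? Here going from electronic energy to electronic energy with zero-point energy at B3LYP-D3(BJ)/def2-SVP in the gas phase lowers the barrier, counted from the reactant at its lowest located minimum, by 1.3 kcal/mol. The climb then comes out as a barrier of 17.0 kcal/mol in electronic energy with zero-point energy above the reactant at its lowest located minimum at ωB97M-V/def2-TZVP//B3LYP-D3(BJ)/def2-SVP in the gas phase.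

On to the enthalpy. The computed value is a barrier of 16.7 kcal/mol in enthalpy above the reactant at its lowest located minimum at ωB97M-V/def2-TZVP//B3LYP-D3(BJ)/def2-SVP in the gas phase.

I take the next kind in the row. The saddle point now stands at a barrier of 18.2 kcal/mol in free energy (harmonic, 1 atm) above the reactant at its lowest located minimum at ωB97M-V/def2-TZVP//B3LYP-D3(BJ)/def2-SVP in the gas phase. What if the low modes are treated after Grimme? I get a barrier of 17.6 kcal/mol in free energy (low modes after Grimme, 1 atm) above the reactant at its lowest located minimum at ωB97M-V/def2-TZVP//B3LYP-D3(BJ)/def2-SVP in the gas phase.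

Then the starting point of the count. Where does the path itself begin? Followed back from the saddle point, it gives a barrier of 18.3 kcal/mol in electronic energy above the minimum at the reactant end of the path at ωB97M-V/def2-TZVP//B3LYP-D3(BJ)/def2-SVP in the gas phase.

The standard state remains. For a free energy of dissolved species, the standard state is the agreed reference concentration of one mole per litre, in place of the reference pressure used for a gas. With that reference, the optimised structures yield a barrier of 18.2 kcal/mol in free energy (harmonic, 1 M) above the reactant at its lowest located minimum at ωB97M-V/def2-TZVP//B3LYP-D3(BJ)/def2-SVP in the gas phase.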